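What does this step do to the small ring and its methoxy group, and how far is the barrier of such a step corrected?

Start with the drawing, `C[N:8]1O[C@@H:4]1[O:5][CH3:1]>>C[N:8](O[CH:4]=[O:5])[CH3:1]`, and with the groups on the reacting atoms: C4 carries a hydrogen and the methoxy group, whose oxygen is O5 and whose methyl carbon is C1, and N8 carries a methyl group. A class here gathers steps in which the same bonds change; in this step a carbon-nitrogen bond forms, a carbon-nitrogen bond breaks, a carbon-oxygen bond breaks and a carbon-oxygen single bond becomes a double bond; its fellow members are steps that start from one molecule, from two public data sets, recomputed here. The class takes in which changing bonds share an atom and leaves out all else in a structure; in size the members go up to 10 non-hydrogen atoms.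

The reactant is an oxaziridine, a three-membered ring of C4, N8 and an unlabelled oxygen. C4 is bonded to three heteroatoms: N8, the ring oxygen and O5. C1 has three hydrogens and is bonded to O5 alone. No atom carries a formal charge. Four bonds change. C4-N8 breaks, and this opens the ring. C1-O5 breaks and C1-N8 forms: the methyl carbon C1 changes its partner from O5 to N8. C4-O5 rises to a double bond. At the saddle point the reacting atoms C1, O5, C4 and N8 form a ring of four atoms. In the open-chain product N8 bears two methyl groups and the oxygen, and C4 bears a hydrogen, that same oxygen and O5 as a carbonyl oxygen.

B3LYP-D3(BJ)/def2-SVP, gas phase, for energies, geometries and harmonic frequencies alike; in this class one molecule passes through the saddle point, and both barriers count from the minimum at the reactant end of the path. At absolute zero the vibrations still hold energy, the zero-point energy; its change up to the saddle point corrects the electronic barrier. This step's barrier goes from 65.5 kcal/mol in electronic energy to 62.7 kcal/mol with zero-point energy: by -2.8 kcal/mol. 123 of this class's steps give a median correction of -1.9 kcal/mol; their middle four fifths span -2.9 kcal/mol to -1.2 kcal/mol; the step told here lies inside that range. A margin of 1.0 kcal/mol around the electronic barrier less 1.9 kcal/mol took in at least four in five of these steps: keep it for a further step. 65.5 kcal/mol less 1.9 kcal/mol leaves 63.6 kcal/mol; computed: 62.7 kcal/mol; the gap, 0.9 kcal/mol, lies inside the margin.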